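Which bonds have to be made and which broken in `F[C:4]([CH:9]=[CH2:6])=[CH2:2].C[C:7](c1ncco1)=[S:3]>>C[C@:7]1(c2ncco2)[CH2:2][C:4](F)=[CH:9][CH2:6][S:3]1`? The step drawn here, read from left to right, is a hetero-Diels-Alder reaction of a diene with a thiocarbonyl compound.

Two bonds have to be made: C2-C7, a new bond between the methylene end C2 of the diene and the thiocarbonyl carbon C7, and C6-S3, a new bond between the methylene end C6 and the sulfur S3. What has to be broken is the second link of three double bonds: C7-S3 drops to a single bond, and so do C2-C4 and C9-C6. C4-C9 rises to a double bond.

The left side holds two molecules. One is `[CH2:6]=[CH:9][C:4](=[CH2:2])F`, a chain of four carbons in the order C2, C4, C9, C6, with a fluorine on C4; C2 and C6 are unsubstituted methylene ends, and C9 carries one hydrogen. The other is `C[C:7](=[S:3])c1ncco1`, in which C7 bears a methyl group and an oxazole ring, attached through the ring carbon that lies between the oxygen and the nitrogen. The right side holds one molecule, `C[C@:7]1(c2ncco2)[CH2:2][C:4](F)=[CH:9][CH2:6][S:3]1`, a six-membered ring containing one sulfur, with the fluorine on a carbon of its double bond. C7 is a stereocentre in this product, drawn with one defined configuration.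

The level is B3LYP-D3(BJ)/def2-SVP in the gas phase, for geometries and harmonic frequencies too; both reaction energies are taken between the separate, relaxed molecules of the two sides, the reactant side's energy being taken off the product side's; the class is one in which two molecules become one. The electronic reaction energy of this step, -36.3 kcal/mol, becomes -32.2 kcal/mol with zero-point energy: the correction amounts to +4.1 kcal/mol. Zero-point energy is what vibrations hold even at absolute zero, and the correction is its change from the reactant side to the product side; where two molecules join, part of their translation and rotation turns into new vibrations, which add to the product side's zero-point energy. For the 30,156 computed steps of whatever class in which two molecules become one, the largest with 28 non-hydrogen atoms, the middle one of the corrections is +4.5 kcal/mol; four in five stay between +3.4 kcal/mol and +5.6 kcal/mol; without a class to go by, the rule by the count of molecules gives the estimate: the electronic reaction energy plus 4.5 kcal/mol, with a margin of 1.1 kcal/mol. That count is mostly of cycloadditions, though, and a whole class of any kind can lie outside its margin. In this class by itself 160 steps are counted: a median correction of +3.9 kcal/mol, with four in five from +3.1 kcal/mol to +4.7 kcal/mol; the step told here stands inside that range. To estimate the reaction energy with zero-point energy of a further step of this class, add 3.9 kcal/mol to its electronic reaction energy and allow a margin of 0.8 kcal/mol, and at least four in five of the counted corrections lie that near the median; the two margins come from how far the corrections scatter; the error of the level itself is in neither. On this step, by the count of molecules alone, -36.3 kcal/mol plus 4.5 kcal/mol gives -31.8 kcal/mol, which lies 0.4 kcal/mol from the computed -32.2 kcal/mol: inside the count's margin of 1.1 kcal/mol. With the class's median instead, -36.3 kcal/mol plus 3.9 kcal/mol makes -32.4 kcal/mol, 0.2 kcal/mol away from the computed -32.2 kcal/mol, inside the class's margin of 0.8 kcal/mol; the nearer estimate is the class's.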